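Let's start at the reactant end of the path, with one molecule on the board and each bond as drawn. Here is the whole reaction: `N/[C:7](=[CH:9]/[NH2:1])[CH:4](N)[CH3:5]>>[H]/[N:1]=[CH:9]/[C:7](N)=[CH:4]/N.[CH4:5]`. What do you see on the left? C7 carries an amino group, is double-bonded to C9 and single-bonded to C4. C9 carries the nitrogen N1, which holds the hydrogen H1. C4 carries a further amino group and the methyl carbon C5. Read the atoms in a line and you have the chain N1, C9, C7, C4, C5, with H1 on N1 at one end of it.

And on the right? You find two molecules, `[H]/[N:1]=[CH:9]/[C:7](N)=[CH:4]/N` and `[CH4:5]`. In `[H]/[N:1]=[CH:9]/[C:7](N)=[CH:4]/N`, N1 is double-bonded to C9, C9 is single-bonded to C7, and C7 is double-bonded to C4. Both amino groups are still in place, one on C7 and one on C4. The other molecule is the methyl carbon C5, now carrying the former H1.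

Which bonds have to change, then? Go through the two sides atom by atom. C5-H1 forms. N1-H1 breaks, and C5-C4 breaks. That is one bond formed and two broken. Along the chain, C9-N1 rises to a double bond, C9-C7 drops to a single bond and C7-C4 rises to a double bond. At the transition state the reacting atoms form a ring of six atoms: H1, N1, C9, C7, C4 and C5.

That leaves you with three open questions. Where on the path does the transition state lie? How high is it? And do the bonds change together or one after the other?

You need two conventions for the walk. What follows is electronic energy at B3LYP-D3(BJ)/def2-SVP in the gas phase wherever nothing else is named, with each barrier counted from the minimum at the reactant end of the path. Also, by bond order is meant the Wiberg bond order in the IAO basis.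

Now to the molecule. Keep your eye on three contacts: C5 with the former H1, N1 with H1, and C5 with C4. At 1% of the stretch of the path in which the bonds change the electronic energy at B3LYP-D3(BJ)/def2-SVP in the gas phase is 19.0 kcal/mol above the minimum at the reactant end of the path, with C5-H1 at 2.08 Å (bond order 0.02), N1-H1 at 1.01 Å (0.89), C5-C4 at 1.79 Å (0.90).

Next, go to the top of the climb. Where does it lie? The transition state lies at 61% of the stretch of the path in which the bonds change, and judged by how far the bond changes have come, the transition state is central.

How high is it? For this step the calculation gives a 47.6 kcal/mol barrier in electronic energy above the minimum at the reactant end of the path at B3LYP-D3(BJ)/def2-SVP in the gas phase. Beside it stands a 56.1 kcal/mol barrier in electronic energy above the minimum at the reactant end of the path at ωB97M-V/def2-TZVP//B3LYP-D3(BJ)/def2-SVP in the gas phase.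

What do your three contacts look like up there? Read them again, one by one. At 61% of the stretch of the path in which the bonds change the electronic energy at B3LYP-D3(BJ)/def2-SVP in the gas phase is 47.6 kcal/mol above the minimum at the reactant end of the path, with C5-H1 at 1.63 Å (bond order 0.27), N1-H1 at 1.14 Å (0.64), C5-C4 at 2.41 Å (0.32).

Now the sequence. Take each bond on its own and ask where along the stretch its change reaches the middle. C5-C4 is half changed at 48% of the stretch of the path in which the bonds change; N1-H1 is half changed at 67% of that stretch; C5-H1 is half changed at 68% of that stretch.

What does that make of the order of events? Along the path C5-C4 changes before C5-H1, and along the path N1-H1 and C5-H1 change together. How many stages are there? The path has a single stage.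

Go on past the top, and watch the same three contacts a final time. At 99% of the stretch of the path in which the bonds change the electronic energy at B3LYP-D3(BJ)/def2-SVP in the gas phase is 16.1 kcal/mol above the minimum at the reactant end of the path, with C5-H1 at 1.10 Å (bond order 0.88), N1-H1 at 1.82 Å (0.08), C5-C4 at 2.68 Å (0.02). At 99% of that stretch the path is not yet at its end: the energy there lies 12.1 kcal/mol above the minimum at the product end of the path. The step has a reaction energy of 4.0 kcal/mol in electronic energy between the minima at the two ends of the path at B3LYP-D3(BJ)/def2-SVP in the gas phase.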